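`C/[N+:4]([CH2-:7])=[CH:1]\[C:8](C)=O.CC[C:6]#[C:2]C`

The acetyl group sits on C1 of `C/[N+:4]([CH2-:7])=[CH:1]\[C:8](C)=O`, and C7 is a bare methylene end with a formal negative charge. Between them stands N4, which bears a methyl group and a formal positive charge. The alkyne `CC[C:6]#[C:2]C` has a methyl group on C2 and an ethyl group on C6. The alkyne `CS[C:6]#[C:2]C` has the same methyl group on C2 and a methylthio group on C6.

The ethyl member runs as `C/[N+:4]([CH2-:7])=[CH:1]\[C:8](C)=O.CC[C:6]#[C:2]C>>CC[C:6]1=[C:2](C)[C@@H:1]([C:8](C)=O)[N:4](C)[CH2:7]1`, and the methylthio member runs as `C/[N+:4]([CH2-:7])=[CH:1]\[C:8](C)=O.CS[C:6]#[C:2]C>>CS[C:6]1=[C:2](C)[C@@H:1]([C:8](C)=O)[N:4](C)[CH2:7]1`. Two bonds form, C1-C2 and C7-C6. The product `CC[C:6]1=[C:2](C)[C@@H:1]([C:8](C)=O)[N:4](C)[CH2:7]1` holds a five-membered ring with nitrogen in it. The one change sits directly on C6, an atom that gains a bond.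

What should this change do to the barrier? The forecaster reasoned that an ethyl group would leave the alkyne close to apolar. The forecaster expected sulfur to push electron density by its lone pair onto C2, and it reasoned that C6 would become the end that accepts electrons. It reasoned that C7 would attack C6 and that the acetyl-bearing C1 would pair with C2. Sulfur should also raise the frontier orbital energy of the alkyne. The forecaster concluded that the methylthio member would have the lower barrier, and it guessed a size for the gap.

Unless the sentence names something else, read every energy as electronic energy at ωB97M-V/def2-TZVP on geometries from B3LYP-D3(BJ)/def2-SVP in the gas phase and every barrier as measured from the separated molecules. The blind forecast that the methylthio member would have the lower barrier holds: the barrier in electronic energy above the separated molecules at ωB97M-V/def2-TZVP//B3LYP-D3(BJ)/def2-SVP in the gas phase for the ethyl member, 7.5 kcal/mol, is higher than that for the methylthio member, 3.5 kcal/mol. As for the size of the gap, the blind forecast of 3.0 kcal/mol for the gap by which the methylthio member would lie below the other, both barriers taken in electronic energy above the separated molecules at ωB97M-V/def2-TZVP//B3LYP-D3(BJ)/def2-SVP in the gas phase, came out 1.0 kcal/mol too small, which counts as a hit. From one member to the other, the barrier in electronic energy above the separated molecules at ωB97M-V/def2-TZVP//B3LYP-D3(BJ)/def2-SVP in the gas phase of the methylthio member lies 4.0 kcal/mol below that of the ethyl member.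

What do the two transition states look like? By bond order is meant the Wiberg bond order in the IAO basis, at B3LYP-D3(BJ)/def2-SVP. Turning to C7-C6, the bond on the changed atom, and then to C1-C2, the two members are about the same in the mean share of their change in bond order that the two forming bonds have made, the share of its change in bond order that C1-C2 has made and the share of its change in bond order that C7-C6 has made, all at the transition state.

How evenly do the two bonds change? The synchronicity at the transition state of the methylthio member, 0.88, is larger than that at the transition state of the ethyl member, 0.80. As for the place on the path, the transition state is early in both members.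

Where does the step end? The reaction energy in electronic energy between the separate, relaxed molecules of the two sides at ωB97M-V/def2-TZVP//B3LYP-D3(BJ)/def2-SVP in the gas phase for the methylthio member, -75.4 kcal/mol, is lower than that for the ethyl member, -73.7 kcal/mol.

For a second look at the two barriers, the barrier in electronic energy above the separated molecules at B3LYP-D3(BJ)/def2-SVP in the gas phase for the ethyl member, 4.1 kcal/mol, is higher than that for the methylthio member, 0.4 kcal/mol.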